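Two molecules meet here. `C[C:4](C)=[S+:7][O-:3]` has two methyl groups on C4, and C4 is doubly bonded to S7. S7 carries O3, with a formal positive charge on S7 and a formal negative charge on O3, so the chain of three atoms has C4 and O3 as its ends. `C[C:6]#[C:5]C1OCCO1` has a triple bond between C5 and C6. C6 bears a methyl group. C5 bears a dioxolane ring, joined through the ring carbon that stands between the two ring oxygens. The two ends of the triple bond differ, so the two ends of the chain can meet them in two ways.

Which bonds does each way make? Path 1 is drawn as `C[C:4](C)=[S+:7][O-:3].C[C:6]#[C:5]C1OCCO1>>C[C:4]1(C)[S:7][O:3][C:5](C2OCCO2)=[C:6]1C`. Here C4-C6 forms and O3-C5 forms, and in `C[C:6]1=[C:5](C2OCCO2)[O:3][S:7][C:4]1(C)C` the dioxolane-bearing carbon stands next to O3. Path 2 is drawn as `C[C:4](C)=[S+:7][O-:3].C[C:6]#[C:5]C1OCCO1>>C[C:4]1(C)[S:7][O:3][C:6](C)=[C:5]1C1OCCO1`. Here C4-C5 forms and O3-C6 forms, and in `C[C:6]1=[C:5](C2OCCO2)[C:4](C)(C)[S:7][O:3]1` the dioxolane-bearing carbon stands next to C4. Each product holds a ring of five atoms: C4, S7, O3 and the two former alkyne carbons. On each path two bonds form, C4-S7 drops to a single bond, and C5-C6 drops from a triple to a double bond.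

What would one expect from these structures alone? The forecaster reasoned that C4 would act as the nucleophilic end of the chain and would seek the more electrophilic alkyne carbon. The forecaster argued that the acetal group on C5 would polarise the triple bond and make C6 that carbon. The forecaster judged that C4 with its two methyl groups should sit badly beside the dioxolanyl group on C5 and well beside the small methyl group on C6. The forecaster thought that both arguments pointed to the same path. The forecaster expected that path 1 would have the lower barrier by a definite margin.

Barriers are counted from the separated molecules; unless something else is named they are given in electronic energy, in the gas phase, at ωB97M-V/def2-TZVP//B3LYP-D3(BJ)/def2-SVP. On the order of the two paths, the blind forecast that path 1 would have the lower barrier does not hold: the barrier in electronic energy above the separated molecules at ωB97M-V/def2-TZVP//B3LYP-D3(BJ)/def2-SVP in the gas phase on path 1, 24.7 kcal/mol, is higher than that on path 2, 20.9 kcal/mol. The blind forecast of 2.5 kcal/mol for the gap by which path 1 would lie below the other, both barriers taken in electronic energy above the separated molecules at ωB97M-V/def2-TZVP//B3LYP-D3(BJ)/def2-SVP in the gas phase, came out 6.3 kcal/mol too large. Path 2 is favoured over path 1, of the paths computed, and the barrier in electronic energy above the separated molecules at ωB97M-V/def2-TZVP//B3LYP-D3(BJ)/def2-SVP in the gas phase of path 1 lies 3.8 kcal/mol above that of path 2.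

Next come the two transition states. By bond order is meant the Wiberg bond order in the IAO basis, by charge the IAO charge, at B3LYP-D3(BJ)/def2-SVP. The reacting atoms form a ring of five atoms at each of them. The transition state is early in both paths. What do the new bonds look like at these saddle points? C4-C6 has made 32% of its change in bond order at the transition state of path 1, and O3-C5 has made 29% of its change in bond order. C4-C5 has made 33% of its change in bond order at the transition state of path 2, and O3-C6 has made 27% of its change in bond order.

How is charge spread over the reacting atoms at the two saddle points? Start at the carbon end of the chain. The charge on C4 at the transition state of path 2, -0.08 e, and that at the transition state of path 1, -0.10 e, are about the same. At the oxygen end the calculation has O3 with a charge of -0.70 e at the transition state of path 1, beside O3 with a charge of -0.72 e at the transition state of path 2. The alkyne carbons remain. The first pair shows C6 with a charge of -0.09 e at the transition state of path 1 and C5 with a charge of -0.01 e. The second pair shows C5 with a charge of -0.16 e at the transition state of path 2 and C6 with a charge of 0.07 e.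

What do the barriers look like at the level that supplied the geometries? The barrier in electronic energy above the separated molecules at B3LYP-D3(BJ)/def2-SVP in the gas phase on path 2, 10.2 kcal/mol, is lower than that on path 1, 15.0 kcal/mol.

One question remains: what do the two products come to, measured from the same starting molecules? The reaction energy in electronic energy between the separate, relaxed molecules of the two sides at ωB97M-V/def2-TZVP//B3LYP-D3(BJ)/def2-SVP in the gas phase on path 1, -47.3 kcal/mol, is higher than that on path 2, -51.5 kcal/mol.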